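`CC(C)/[C:6](=[N:2]\C)[N:5]=[N+:9]=[N-:1]`

Notes for later, starting from the drawing. C6 carries an isopropyl group and is joined by a double bond to N2, and N2 carries a methyl group. The same carbon also bears a chain of three nitrogens, attached through N5, running on to N9 and ending at N1. As drawn, the chain has a positive charge on N9 and a negative charge on N1. The step as drawn: `CC(C)/[C:6](=[N:2]\C)[N:5]=[N+:9]=[N-:1]>>CC(C)[c:6]1[n:2](C)[n:1][n:9][n:5]1`.

The step drawn here, read from left to right, is an azide-tetrazole ring closure.

The drawn product holds a five-membered ring of one carbon and four nitrogens, with no formal charges. N2-N1 is the new bond, and it closes that ring. The isopropyl group stays on C6 and the methyl group stays on N2.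

The saddle point and the minima on both sides were optimised at B3LYP-D3(BJ)/def2-SVP, and every other level here is a single point on those geometries. How high is the saddle point between these two structures? How much does that number depend on the level of theory? And what about the energy between the two ends of the step?

One convention for these notes: what follows is electronic energy at B3LYP-D3(BJ)/def2-SVP in the gas phase wherever nothing else is named, with each barrier counted from the reactant at its lowest located minimum.

Shifts come first. Start with the level that shares its basis set with the geometry's level: in electronic energy in the gas phase, the change from B3LYP-D3(BJ)/def2-SVP to B3LYP/def2-SVP//B3LYP-D3(BJ)/def2-SVP moves the barrier, counted from the reactant at its lowest located minimum, by 0.6 kcal/mol, which counts as about the same. Now the level that differs in both functional and basis set: in electronic energy in the gas phase, the change from B3LYP-D3(BJ)/def2-SVP to M06-2X/6-31G(d)//B3LYP-D3(BJ)/def2-SVP raises the barrier, counted from the reactant at its lowest located minimum, by 1.3 kcal/mol.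

Now the barriers themselves, with the geometry's own level at the head of the line. The calculation finds a barrier in electronic energy above the reactant at its lowest located minimum at B3LYP-D3(BJ)/def2-SVP in the gas phase that comes to 13.3 kcal/mol. Next in line stands a barrier in electronic energy above the reactant at its lowest located minimum at B3LYP/def2-SVP//B3LYP-D3(BJ)/def2-SVP in the gas phase that comes to 13.9 kcal/mol. The third entry is a barrier in electronic energy above the reactant at its lowest located minimum at M06-2X/6-31G(d)//B3LYP-D3(BJ)/def2-SVP in the gas phase that comes to 14.6 kcal/mol.

Then the two ends of the step, taken in the same order of levels. The open chain and the ring are separated by a reaction energy of -17.0 kcal/mol in electronic energy between the separate, relaxed molecules of the two sides at B3LYP-D3(BJ)/def2-SVP in the gas phase. Next to that goes a reaction energy of -16.4 kcal/mol in electronic energy between the separate, relaxed molecules of the two sides at B3LYP/def2-SVP//B3LYP-D3(BJ)/def2-SVP in the gas phase. The list closes with a reaction energy of -24.5 kcal/mol in electronic energy between the separate, relaxed molecules of the two sides at M06-2X/6-31G(d)//B3LYP-D3(BJ)/def2-SVP in the gas phase.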